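In the reaction `COC(=O)c1cs[c:4]([N:8]=[N+:9]=[N-:5])[n:2]1>>COC(=O)c1cs[c:4]2[n:8][n:9][n:5][n:2]12`, an azide group sits on C4 of a thiazole ring, and the ring nitrogen N2 stands next to that carbon. The step drawn here, read from left to right, is an azide-tetrazole ring closure. C4 lies between N2 and the ring sulfur, and N2 is joined on its other side to the ring carbon that carries the methyl ester group. The azide chain runs from C4 through N8 and N9 to the terminal N5; as drawn, N9 carries a formal positive charge and N5 a formal negative charge. The one new bond of the step is N2-N5, between the ring nitrogen and the end of the chain. Written with localised double bonds, C4-N2 and N8-N9 each drop to a single bond and C4-N8 rises to a double bond. The product has a new ring of five atoms, C4, N8, N9, N5 and N2, fused to the thiazole through the shared C4-N2 bond. N2 now bears three ring bonds, and the product is drawn with no formal charge on any atom. Both barriers are electronic energies in the gas phase, counted from the reactant at its lowest located minimum, on geometries from B3LYP-D3(BJ)/def2-SVP. At M06-2X/def2-TZVP this step's barrier is 26.8 kcal/mol, at ωB97M-V/def2-TZVP 22.6 kcal/mol: a move by -4.2 kcal/mol. The 430 steps of its class computed alike show -3.4 kcal/mol in the median for that change, eight of ten between -3.6 kcal/mol and -2.9 kcal/mol: this step lies under the lower end of that span. The class's median added to the barrier at M06-2X/def2-TZVP estimates the barrier at ωB97M-V/def2-TZVP for a next step computed alike, 0.5 kcal/mol being the allowance: the sum lay that near in eight of ten or more of the steps counted. By themselves this step's two barriers differ by 4.2 kcal/mol; the sum with the median, 23.4 kcal/mol, is 0.8 kcal/mol off, outside the allowance. This step belongs to the 430 steps counted.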